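Question: how high is the barrier of the ring closure `C[C:4]#[N+:7][CH2-:8].C[C:6]#[C:5]Br>>C[C:4]1=[N:7][CH2:8][C:6](C)=[C:5]1Br`, and what does that figure depend on?

Read the drawn structures. In `C[C:4]#[N+:7][CH2-:8]` the carbon C4 carries a methyl group and is triply bonded to the positively charged N7, which in turn is bonded to the methylene end C8 with its formal negative charge. In `C[C:6]#[C:5]Br` the triple bond joins C5, which bears the bromine, to C6, which bears a methyl group. The new bonds are C4-C5 and C8-C6, both of which form, and the triple bonds C5-C6 and C4-N7 each drop to a double bond. The product `CC1=NCC(C)=C1Br` is a five-membered ring.

The forecaster reasoned that a charged three-atom partner of this kind is a high-energy and very reactive species, and that bending it at its nitrile carbon would cost little. It reasoned that the methyl group on C4 should push the barrier up somewhat. The forecaster judged the alkyne to be only mildly helped by its bromine and methyl groups, and it thought the given pairing of ends was not the one the charges would like best. The forecaster expected a strongly negative reaction energy, arguing that two triple bonds would be traded for two single bonds and two double bonds in an unstressed ring.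

For all energies below, the level is ωB97M-V/def2-TZVP//B3LYP-D3(BJ)/def2-SVP in the gas phase and the energies are given in electronic energy, unless something else is named; a barrier is counted from the separated molecules. The saddle point stands at a barrier of 9.1 kcal/mol in electronic energy above the separated molecules at ωB97M-V/def2-TZVP//B3LYP-D3(BJ)/def2-SVP in the gas phase. The blind forecast of 10.0 kcal/mol for the barrier in electronic energy above the separated molecules at ωB97M-V/def2-TZVP//B3LYP-D3(BJ)/def2-SVP in the gas phase was 0.9 kcal/mol too high, which counts as a hit. The calculation yields a reaction energy in electronic energy between the separate, relaxed molecules of the two sides at ωB97M-V/def2-TZVP//B3LYP-D3(BJ)/def2-SVP in the gas phase that comes to -103.4 kcal/mol. On this second quantity, the blind forecast of -72.0 kcal/mol for the reaction energy in electronic energy between the separate, relaxed molecules of the two sides at ωB97M-V/def2-TZVP//B3LYP-D3(BJ)/def2-SVP in the gas phase was 31.4 kcal/mol too high.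

Now the kind of energy is varied. With vibrations included, going from electronic energy to electronic energy with zero-point energy at B3LYP-D3(BJ)/def2-SVP in the gas phase moves the barrier, counted from the separated molecules, by 0.6 kcal/mol, which counts as about the same. One step on, going from electronic energy to enthalpy at B3LYP-D3(BJ)/def2-SVP in the gas phase moves the barrier, counted from the separated molecules, by 0.5 kcal/mol, which counts as about the same. The free-energy figure is a barrier of 19.6 kcal/mol in free energy (harmonic, 1 atm) above the separated molecules at ωB97M-V/def2-TZVP//B3LYP-D3(BJ)/def2-SVP in the gas phase. Treating the low modes differently leaves a barrier of 20.5 kcal/mol in free energy (low modes after Grimme, 1 atm) above the separated molecules at ωB97M-V/def2-TZVP//B3LYP-D3(BJ)/def2-SVP in the gas phase. The standard state of a free energy fixes the reference concentration or pressure at which every species is counted, a molar concentration being the usual choice for dissolved species. With the molar reference one obtains a barrier of 17.7 kcal/mol in free energy (harmonic, 1 M) above the separated molecules at ωB97M-V/def2-TZVP//B3LYP-D3(BJ)/def2-SVP in the gas phase.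

Finally the starting point of the count. From the other zero the same saddle point shows a barrier of 13.2 kcal/mol in electronic energy above the complex of the two partners at ωB97M-V/def2-TZVP//B3LYP-D3(BJ)/def2-SVP in the gas phase.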